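Let us stand at the reactant end of the path, with the whole step drawn on the board: `[CH2:4]=[O+:1][O-:7].Fc1ccccc1C[OH:3]>>Fc1ccccc1C[O:3][CH2:4][O:1][OH:7]`. We take the left-hand partner atom by atom. It is a chain of three heavy atoms: C4 carries two hydrogens and a double bond to O1, O1 bears a formal positive charge, and O7 at the other end bears a formal negative charge. The right-hand partner has a six-membered carbon ring with a fluorine on one ring carbon. The neighbouring ring carbon bears a methylene group, that group carries O3, and O3 carries H3.

Now we read the right side of the arrow. O3 is bonded to C4, C4 to O1, O1 to O7, and O7 to the former H3, and both formal charges have gone. So we can count what the drawing demands: C4-O3 forms, O7-H3 forms and O3-H3 breaks. C4-O1 drops to a single bond. The ring and its fluorine stand unchanged on both sides of the arrow.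

As drawn, from left to right, this step is a gas-phase addition of the O-H bond of a single water or alcohol molecule across a carbonyl oxide.

The drawing leaves us three things to find out: where the saddle point lies on the path, how high it stands, and how far the bonds have moved there. For these we turn to the calculation, and we fix our terms on the board. The level is B3LYP-D3(BJ)/def2-SVP in the gas phase and the energies are given in electronic energy, unless something else is named; a barrier is counted from the complex of the two partners. By bond order is meant the Wiberg bond order in the IAO basis.

We put our eyes on C4-O3, where the new link is drawn, then on O7-H3, and then on O3-H3, the bond drawn as breaking. 25% into the stretch of the path in which the bonds change, the electronic energy at B3LYP-D3(BJ)/def2-SVP in the gas phase stands at 8.7 kcal/mol above the complex of the two partners; C4-O3 is 2.08 Å long (bond order 0.28), O7-H3 is 1.55 Å long (0.22), O3-H3 is 1.04 Å long (0.66).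

Where does the transition state lie? The transition state lies at 31% of the stretch of the path in which the bonds change.

How high is the climb to it? The climb comes out as an 8.9 kcal/mol barrier in electronic energy above the complex of the two partners at B3LYP-D3(BJ)/def2-SVP in the gas phase. Beside it stands a 7.0 kcal/mol barrier in electronic energy above the complex of the two partners at ωB97M-V/def2-TZVP//B3LYP-D3(BJ)/def2-SVP in the gas phase.

How far have the three forming and breaking bonds moved at that saddle point? The three forming and breaking bonds have made 23% of their change in bond order at the transition state, on average: by that measure (under 40% early, over 60% late) it is early; where it lies on the way, in per cent of the stretch, is another measure. On H3, at the transition state, O7-H3 and O3-H3 are about equally far along. The path has a single stage.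

Now we turn our eyes back to C4-O3, O7-H3 and O3-H3 on the far side of the saddle point. 97% into the stretch of the path in which the bonds change, the electronic energy at B3LYP-D3(BJ)/def2-SVP in the gas phase stands at 28.5 kcal/mol below the complex of the two partners; C4-O3 is 1.43 Å long (bond order 0.94), O7-H3 is 0.98 Å long (0.80), O3-H3 is 1.86 Å long (0.07).

Careful here: the point at 97% of that stretch is not the path's end: its energy stands 10.2 kcal/mol above the minimum at the product end of the path. The calculation gives a -38.7 kcal/mol reaction energy in electronic energy between the minima at the two ends of the path at B3LYP-D3(BJ)/def2-SVP in the gas phase.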